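`O=[C:3]1[CH:6]=[C:2](c2ccccc2)[C@@H:7]1C(F)(F)F>>O=[C:3]=[CH:6]/[C:2](c1ccccc1)=[CH:7]\C(F)(F)F`

`O=[C:3]1[CH:6]=[C:2](c2ccccc2)[C@@H:7]1Oc1ccccc1>>O=[C:3]=[CH:6]/[C:2](c1ccccc1)=[CH:7]\Oc1ccccc1`

Each of the two reactions drawn here, read from left to right, is an electrocyclic ring opening of a cyclobutenone to a vinylketene.

The single change is the group on C7. The trifluoromethyl member carries a trifluoromethyl group there, joined to C7 through its carbon; the phenoxy member carries a phenoxy group, joined to C7 through its oxygen. Everything else in the two drawings is the same. Each reactant has a four-membered carbon ring, and the ring runs C3, C6, C2, C7 and back to C3. C3 is the carbonyl carbon, C6 bears one hydrogen, C2 bears a phenyl group, and C6-C2 is the ring double bond. C7 is the saturated ring carbon, bonded to C2 and C3, with one hydrogen and the varied group, and it is a stereocentre as drawn.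

In both members the ring opens at C3-C7, which breaks; no new bond forms between atoms that were unbonded. In the same step C3-C6 rises to a double bond, C2-C7 rises to a double bond, and C6-C2 drops to a single bond. The varied group sits directly on C7, an atom that loses a bond in the ring opening and ends up in a new double bond. Each product is an open-chain vinylketene: the oxygen stays on C3, now the ketene carbon, the phenyl group stays on C2, and C7 keeps its hydrogen and the varied group at the other end of the chain.

The numbers compared are electronic energies in the gas phase; one set of geometries, from B3LYP-D3(BJ)/def2-SVP, serves both levels; gaps of 1.0 kcal/mol or less are left uncalled; both members' barriers are counted from the reactant at its lowest located minimum.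

At B3LYP-D3(BJ)/def2-SVP one finds a barrier of 25.3 kcal/mol for the trifluoromethyl member and of 32.5 kcal/mol for the phenoxy member; between the two lies a gap of 7.2 kcal/mol, the trifluoromethyl member being the lower.

At ωB97M-V/def2-TZVP, the trifluoromethyl member has a barrier of 27.1 kcal/mol and the phenoxy member one of 35.5 kcal/mol: the two lie 8.4 kcal/mol apart, and the trifluoromethyl member has the lower barrier.

Set against B3LYP-D3(BJ)/def2-SVP, ωB97M-V/def2-TZVP moves the trifluoromethyl member's barrier by +1.8 kcal/mol and the phenoxy member's by +3.0 kcal/mol; the gap, the phenoxy member's barrier less the trifluoromethyl member's, goes from +7.2 kcal/mol to +8.4 kcal/mol: a move of 1.2 kcal/mol.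

Across 350 counted pairs of 307 reactions in this class, a single barrier moves by a median of 3.1 kcal/mol, the gap of a pair by a median of 0.5 kcal/mol, signs left aside; eight of ten gaps stay within 0.9 kcal/mol; counted over the 237 pairs whose gap is called at B3LYP-D3(BJ)/def2-SVP: the same order at ωB97M-V/def2-TZVP in 192, the other order in none, too close to call in 45; this pair is among those counted.

Where a further pair of the class comes in, the gap at B3LYP-D3(BJ)/def2-SVP stands for the gap at ωB97M-V/def2-TZVP, give or take 0.9 kcal/mol in eight cases of ten; a single barrier is another matter: its median move, 3.1 kcal/mol, is at least twice the gap's, 0.5 kcal/mol; what is counted is what the change of level does to a pair's gap, not the error of either level.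

Here the gap moves by 1.2 kcal/mol, which is beyond the allowance of 0.9 kcal/mol; the trifluoromethyl member has the lower barrier at B3LYP-D3(BJ)/def2-SVP and at ωB97M-V/def2-TZVP alike: the order holds.

How often such an estimate holds was counted on some computed cases of the class; for further cases it may hold less often.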